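`c1cncc([C:1]2=[CH:3][C:7](=[O:6])[C:4](=[O:2])[O:10]2)c1`

Start with the ring as drawn. It has five members: C1, C3, C7, C4 and O10. C1 carries the pyridyl group and is bonded to the ring oxygen O10. C3, next to it, holds the one ring hydrogen. C7 carries the carbonyl oxygen O6 and C4 carries the carbonyl oxygen O2, so the two carbonyl carbons sit side by side, and C4 links C7 to O10. The step as drawn: `c1cncc([C:1]2=[CH:3][C:7](=[O:6])[C:4](=[O:2])[O:10]2)c1>>c1cncc([C:1]([CH:3]=[C:7]=[O:6])=[O:10])c1.[C-:4]#[O+:2]`. The step drawn here, read from left to right, is a loss of carbon monoxide from a furan-2,3-dione to an alpha-oxoketene.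

Reading the drawing: O10-C4 and C4-C7 break, so C4 leaves with O2. C3-C1 drops to a single bond, C7-C3 rises to a double bond, and O10-C1 rises to a double bond. The pyridyl group stays on C1 on both sides.

The forecaster reasoned that the two adjacent carbonyls would make the ring electron-poor and weaken C4-C7. It expected one cyclic electron shift around the five ring atoms. Losing a stable triply bonded molecule from this ring should be thermally accessible. The barrier should then be typical of a concerted unimolecular loss. For the energy of the whole step, the forecaster reasoned that the loss of two single bonds would be set against one bond order gained in carbon monoxide. It expected the ketene to be less stabilised than the conjugated array of the dione, so the step should end uphill on the electronic surface.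

One convention for these notes: energies are given in electronic energy at ωB97M-V/def2-TZVP//B3LYP-D3(BJ)/def2-SVP in the gas phase, unless something else is named, and a barrier is counted from the reactant at its lowest located minimum. For this saddle point, the calculation finds a barrier in electronic energy above the reactant at its lowest located minimum at ωB97M-V/def2-TZVP//B3LYP-D3(BJ)/def2-SVP in the gas phase that comes to 27.5 kcal/mol. The blind forecast of 33.0 kcal/mol for the barrier in electronic energy above the reactant at its lowest located minimum at ωB97M-V/def2-TZVP//B3LYP-D3(BJ)/def2-SVP in the gas phase lies 5.5 kcal/mol over the calculated value.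

Now the other levels. With the saddle point and the minima on both sides kept as optimised at B3LYP-D3(BJ)/def2-SVP, the barrier in electronic energy above the reactant at its lowest located minimum in the gas phase comes to 27.8 kcal/mol at B3LYP-D3(BJ)/def2-SVP, 24.6 kcal/mol at B3LYP-D3(BJ)/def2-TZVP, 34.0 kcal/mol at PBE0-D3(BJ)/def2-SVP, 31.7 kcal/mol at PBE0-D3(BJ)/def2-TZVP and 27.5 kcal/mol at ωB97M-V/def2-TZVP. Three shifts belong beside that. One to note: set against B3LYP-D3(BJ)/def2-SVP, B3LYP-D3(BJ)/def2-TZVP//B3LYP-D3(BJ)/def2-SVP lowers the barrier, counted from the reactant at its lowest located minimum, by 3.2 kcal/mol, both in electronic energy in the gas phase. A second one: set against B3LYP-D3(BJ)/def2-SVP, PBE0-D3(BJ)/def2-SVP//B3LYP-D3(BJ)/def2-SVP raises the barrier, counted from the reactant at its lowest located minimum, by 6.2 kcal/mol, both in electronic energy in the gas phase. The third: set against B3LYP-D3(BJ)/def2-SVP, PBE0-D3(BJ)/def2-TZVP//B3LYP-D3(BJ)/def2-SVP raises the barrier, counted from the reactant at its lowest located minimum, by 3.9 kcal/mol, both in electronic energy in the gas phase.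

Where does the step lead? It ends on an 11.5 kcal/mol reaction energy in electronic energy between the minima at the two ends of the path at ωB97M-V/def2-TZVP//B3LYP-D3(BJ)/def2-SVP in the gas phase. The same two ends carry an 18.3 kcal/mol reaction energy in electronic energy between the minima at the two ends of the path at B3LYP-D3(BJ)/def2-SVP in the gas phase. Then comes a 13.4 kcal/mol reaction energy in electronic energy between the separate, relaxed molecules of the two sides at ωB97M-V/def2-TZVP//B3LYP-D3(BJ)/def2-SVP in the gas phase. The blind forecast of 11.0 kcal/mol for the reaction energy in electronic energy between the separate, relaxed molecules of the two sides at ωB97M-V/def2-TZVP//B3LYP-D3(BJ)/def2-SVP in the gas phase lies 2.4 kcal/mol under the calculated value.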